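`[C-:4]#[O+:5].[H]/N=[CH:3]\[NH:8]N`

Two bonds have to be made, C4-C3 and N8-C4, and one has to be broken, N8-C3, in the reaction `[C-:4]#[O+:5].[H]/N=[CH:3]\[NH:8]N>>[H]/N=[CH:3]\[C:4](=[O:5])[NH:8]N`. In this step a carbon-carbon bond forms, a carbon-nitrogen bond forms, a carbon-nitrogen bond breaks and a carbon-oxygen triple bond becomes a double bond; the steps of its class, steps that start from two molecules, taken from a public data set and computed anew, all share this pattern of bonds between the same elements. In the steps of one class the same bonds change and the same ones share an atom; the members have at most 10 non-hydrogen atoms.

One molecule is carbon monoxide: a triple bond joins C4 to O5, with the formal negative charge on C4 and the formal positive charge on O5. The other is an open chain of four heavy atoms. A nitrogen bearing one hydrogen is double-bonded to C3, C3 bears one hydrogen and a single bond to N8, and N8 bears one hydrogen and an amino group. The bond to be broken is that single bond between C3 and N8. C4 is the atom that receives both new bonds, one to C3 and one to N8, and C4-O5 drops to a double bond. At the saddle point three of the four labelled atoms, C3, C4 and N8, form a ring, and O5 lies outside it. The product holds a neutral carbonyl group at C4, set between C3 and N8: C3 now bears C4 where it bore N8, and N8 bears C4 where it bore C3.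

Measured from the separated molecules, the two barriers share one level, B3LYP-D3(BJ)/def2-SVP, which also gave geometries and harmonic frequencies; each gas counts as ideal, 1 atm, 298.15 K; in this class two molecules meet at the saddle point. A free energy of activation holds more than the electronic barrier: the changes in zero-point energy and thermal enthalpy, and the entropy change times minus the temperature. +10.2 kcal/mol: that is the correction of this step, whose barrier is 63.3 kcal/mol in electronic energy and 73.5 kcal/mol in free energy. Taken alone the entropy term amounts to +11.2 kcal/mol; joining two freely moving molecules into one unit at the saddle point trades translation and rotation for vibration. +10.5 kcal/mol is the median correction over 66 of the class's steps, and +9.5 kcal/mol to +11.4 kcal/mol holds four in five of them; the step told here lies inside that range. To estimate a further step of this class, add 10.5 kcal/mol to its electronic barrier and expect to be within 1.0 kcal/mol, as for at least four in five counted steps. Applied here the rule yields 73.8 kcal/mol, the calculation 73.5 kcal/mol; that leaves 0.3 kcal/mol, which is inside the margin. On the same geometries the more reliable ωB97M-V/def2-TZVP gives this step an electronic barrier of 73.1 kcal/mol.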